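`C[S@:2](=[O:8])[S:6][CH:4](c1ccncc1)c1ccncc1>>C[S:2][OH:8].c1cc([C:4](c2ccncc2)=[S:6])ccn1`

`CC(=O)OC[CH:4](COC(C)=O)[S:6][S@@:2](C)=[O:8]>>CC(=O)OC[C:4](COC(C)=O)=[S:6].C[S:2][OH:8]`

Read from left to right, both reactions drawn here are of one class: each is a syn elimination of a thiosulfinate over five centres, giving a thiocarbonyl compound and a sulfenic acid.

The 4-pyridyl member and the acetoxymethyl member share one reacting chain. S2 carries a methyl group and the doubly bonded oxygen O8; S2 is singly bonded to S6, S6 is singly bonded to C4, and C4 carries the hydrogen H4. In both members the H4-O8 bond forms, the H4-C4 bond breaks and the S6-S2 bond breaks. C4-S6 rises to a double bond, and S2-O8 drops to a single bond. H4, C4, S6, S2 and O8 are the reacting atoms that form the ring of five atoms at the transition state.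

The one change from member to member is the group on C4, and it sits directly on that reacting atom. In the 4-pyridyl member C4 bears two 4-pyridyl rings, each a six-membered ring with its nitrogen opposite the point of attachment. In the acetoxymethyl member C4 bears two acetoxymethyl groups, each a methylene joined to C4 and to the oxygen of an acetate ester. The thiocarbonyl product keeps these two groups on C4, now double-bonded to S6. The other product is the same molecule in both members: the sulfenic acid in which S2 holds the methyl group and O8, and O8 holds the former H4.

Which barrier is the lower is said only for gaps over 1.0 kcal/mol; one set of geometries, from the gas phase, serves both media; the kind of energy and the level stay the same throughout: electronic energy, at B3LYP-D3(BJ)/def2-SVP; the zero of both barriers is the reactant at its lowest located minimum.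

In the gas phase one finds a barrier of 12.7 kcal/mol for the 4-pyridyl member and of 15.0 kcal/mol for the acetoxymethyl member; between the two lies a gap of 2.3 kcal/mol, the 4-pyridyl member being the lower.

The 4-pyridyl member's barrier stands at 13.3 kcal/mol and the acetoxymethyl member's at 15.3 kcal/mol in a conductor-like polarizable continuum model of toluene: the 4-pyridyl member has the lower one, by 2.0 kcal/mol.

Between the gas phase and the conductor-like model of toluene the two barriers move by +0.6 kcal/mol (the 4-pyridyl member) and +0.3 kcal/mol (the acetoxymethyl member); with its sign, as the acetoxymethyl member's barrier less the 4-pyridyl member's, the gap reads +2.3 kcal/mol and then +2.0 kcal/mol: a move of 0.3 kcal/mol.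

Among 64 counted pairs that 51 reactions of the class form, a single barrier moves by a median of 0.5 kcal/mol, the gap of a pair by a median of 0.2 kcal/mol, signs left aside; eight of ten gaps keep within 0.4 kcal/mol; among the 32 pairs with a called gap in the gas phase the order is the same in the conductor-like model of toluene for 28, the other way round for none and too close to call for 4; this pair is among those counted.

When a further pair of the class is taken up, the estimate of the gap in the conductor-like model of toluene is the gap in the gas phase, to within 0.4 kcal/mol in eight cases of ten; a barrier by itself moves by 0.5 kcal/mol in the median, at least twice as far as a gap (0.2 kcal/mol); these numbers leave aside how near the continuum model comes to the truth.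

This pair's own move of the gap, 0.3 kcal/mol, lies within the 0.4 kcal/mol of eight in ten; and the order stands: the lower barrier is the 4-pyridyl member's in the gas phase and in the conductor-like model of toluene.

How often such an estimate holds was counted on some computed cases of the class; for further cases it may hold less often.

Oxidised sulfur needs a larger basis than def2-SVP. Outside that comparison, on the same geometries, the more reliable ωB97M-V/def2-TZVP gives gas-phase barriers of 23.2 kcal/mol for the 4-pyridyl member and 25.0 kcal/mol for the acetoxymethyl member.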